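`[Rh+2:6]<-1<-2<-3<-4(<-[n:3]5c(nc(c(c5-c5cccc(C)[cH:4]5)C#N)O)SCc5ccccc5)(<-[cH]5[cH]4[cH]3[cH-]1[cH]52)[O:5]C(=[O:1])C(C)(C)C`

The organic partner is a pyrimidine held on Rh6 through its ring nitrogen N3, with a benzylsulfanyl group on the carbon to one side of N3 and a methyl-bearing aryl ring on the carbon to the other side, while the remaining ring carbons carry a cyano group and a hydroxyl group. The step runs as follows: `[Rh+2:6]<-1<-2<-3<-4(<-[n:3]5c(nc(c(c5-c5cccc(C)[cH:4]5)C#N)O)SCc5ccccc5)(<-[cH]5[cH]4[cH]3[cH-]1[cH]52)[O:5]C(=[O:1])C(C)(C)C>>[Rh+2:6]<-1<-2<-3<-45(<-[cH]6[cH-]1[cH]4[cH]2[cH]63)(<-[n:3]1c(SCc2ccccc2)nc(c(c1-c1cccc([c:4]51)C)C#N)O)<-[O:5]=C([OH:1])C(C)(C)C`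

On the aryl ring, C4 is bonded to the carbon that joins this ring to the pyrimidine and to the carbon bearing the methyl group, and C4 carries H4. What happens here is a metalation of an aromatic carbon by rhodium, with the proton passed to a bound carboxylate. The drawing gives connections and leaves the geometry open. The neural network potential OrbMol v2 produced the energies and coordinates. At the start Rh6 carries cyclopentadienyl and pivalate. O5 holds the carboxylate on Rh6, O1 is its outer oxygen, double-bonded to the carboxylate carbon, and that carbon also bears a tertiary butyl group. As drawn, Rh6-C4 and H4-O1 form, and C4-H4 breaks. In the end drawing, N3 and C4 both sit on Rh6 within a new metal-containing ring, and the resulting acid stays on the metal through O5.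

Does the metal already touch C4 before the hydrogen moves? Though it is not drawn, at the start C4 is in contact with Rh6. What charge does the whole assembly carry, and does anything accompany it? The system bears a single positive charge, with no counterion.

How far has the metal travelled toward C4 along the step? Rh6-C4 goes from 2.44 Å in the starting form to 2.19 Å at the top of the barrier and to 2.02 Å in the final form. How much of the proton transfer is done at the top of the barrier? C4-H4 is 1.09 Å in the starting form and 1.28 Å at the top of the barrier. At the top of the barrier H4-O1 is 1.37 Å, in the final form 0.98 Å. Which way does H4 travel between C4 and O1? The angle C4-H4-O1 is 169° at the top of the barrier. What happens to the metal's hold on the carboxylate? At the top of the barrier Rh6-O5 stands at 2.07 Å; it is 2.03 Å in the starting form and 2.13 Å in the final form. How are the incoming carbon and the metal's other partners arranged around Rh6? The angle O5-Rh6-C4 measures 99° at the top of the barrier. The angle N3-Rh6-C4 moves from 77° at the top of the barrier to 78° in the final form.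

What do the energies say? OrbMol v2 approximates ωB97M-V/def2-TZVPD; a small network taught at this level on like steps corrected its electronic energies. From which form does the count start? The barrier is counted from the form with a free carboxylate arm, not from the chelate. Barriers start from the starting minimum, in gas-phase electronic energy. This step has a barrier of 5.4 kcal/mol. A single starting conformer stands behind the barrier. The second minimum sits 13.4 kcal/mol below the first. The final form then faces 18.8 kcal/mol for the reverse step. The electronic energies hold no zero-point energy, and a hydrogen moves in this step.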